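The bonds to be broken in `C[C@H:7]1[C:2](=O)[NH:4][C@@H:5]1O>>[H]/[N:4]=[CH:5]/O.C[CH:7]=[C:2]=O` are C5-C7 and N4-C2. A carbon-carbon bond breaks, a carbon-nitrogen bond breaks, a carbon-carbon single bond becomes a double bond and a carbon-nitrogen single bond becomes a double bond: this step and the other members of its class, steps that start from one molecule, taken from two public data sets and computed anew, share this pattern of bonds. Of a structure only the changing bonds, and which of them have an atom in common, decide on membership; 9 non-hydrogen atoms is the largest member's size. The reactant `C[C@H:7]1[C:2](=O)[NH:4][C@@H:5]1O` is a single molecule, a lactam with a ring of four atoms that runs C7, C2, N4, C5 and closes back on C7. C2 is the carbonyl carbon of the lactam and bears a doubly bonded oxygen. N4 is the lactam nitrogen and bears one hydrogen. C5 stands between N4 and C7 and bears a hydroxyl group and one hydrogen. C7 stands between C5 and C2 and bears a methyl group and one hydrogen. Both C5 and C7 are stereocentres as drawn. All four ring atoms are reacting atoms. C5-C7 and N4-C2 lie opposite each other in the ring, share no atom, and each breaks. C7-C2 and C5-N4, the other two ring bonds, each rise to a double bond. Two open-chain molecules stand in place of the ring, and neither C5 nor C7 remains a stereocentre. One is methylketene, `C[CH:7]=[C:2]=O`, in which C2 bears two double bonds, to C7 and to its oxygen. The other is formimidic acid, `[H]/[N:4]=[CH:5]/O`, in which N4 bears a hydrogen and C5 bears a hydroxyl group and a hydrogen. One level throughout, B3LYP-D3(BJ)/def2-SVP, geometries and harmonic frequencies included; 298.15 K, an ideal gas at 1 atm; in this class one molecule passes through the saddle point; each barrier is taken from the minimum at the reactant end of the path. The Gibbs free energy of activation is the electronic barrier plus the changes in zero-point energy and thermal enthalpy, plus the entropy term, which is minus the temperature times the change in entropy. For this step the calculation gives 53.9 kcal/mol in electronic energy and 50.5 kcal/mol in free energy: its correction is -3.4 kcal/mol. By itself the entropy term is -1.0 kcal/mol: on one molecule's way to the saddle point, translation and nearly all rotation stay as they were. Counted over 77 of the class's steps, the correction has a median of -3.5 kcal/mol; the middle four fifths reach from -4.7 kcal/mol to -2.2 kcal/mol; the step told here lies inside that range. A margin of 1.3 kcal/mol around the electronic barrier less 3.5 kcal/mol took in at least four in five of these steps: keep it for a further step. Here: 50.4 kcal/mol with the median correction, 50.5 kcal/mol by the calculation: 0.1 kcal/mol apart, inside the margin.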